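Student: How high is the barrier for this fragmentation, and what does the saddle point look like?

Tutor: Let me begin with what a forecaster thought on seeing only the drawn structures. The forecaster pictured a four-centred arrangement in which the hydroxyl oxygen would swing from the methylene carbon onto the aldehyde carbon. The forecaster reasoned that a shift of oxygen across a carbon framework with no hydrogen relay should give poor orbital overlap in so small a ring. It reasoned that the two breaking bonds and the forming bond would all have to be stretched at once, and that the aldehyde carbon would have to accept the oxygen from an awkward angle. The forecaster judged that the aziridine nitrogen would offer no help, since it thought the lone pair was not conjugated with the breaking bond at the ring carbon. From all this the forecaster expected a high barrier. For the geometry, the forecaster expected the bond from oxygen to the methylene carbon to be well stretched at the transition state, and it expected the new bond from oxygen to the aldehyde carbon to be only partly made. The forecaster thought that breaking and forming would both be roughly half done, so it guessed a central transition state.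

Now read the structures yourself. The reactant is `O=[CH:8][C@:1]1([CH2:3][OH:2])CN1`. The ring carbon C1 carries the aldehyde carbon C8 and the methylene carbon C3, and C3 carries the hydroxyl oxygen O2. The products are `C1N[C:1]1=[CH2:3]` and `O=[CH:8][OH:2]`. Between the two drawings O2-C8 forms, C1-C8 breaks, O2-C3 breaks, and C3-C1 rises to a double bond. The four reacting atoms C1, C3, O2 and C8 make up the ring of the transition state.

Bond orders (Wiberg, IAO basis) and IAO charges are ours, at B3LYP-D3(BJ)/def2-SVP on the geometries of the data set of Grambow, Pattanaik and Green, as is any energy named at that level. The saddle point and the energies at B97-D3/def2-mSVP are that set's own: enthalpies in the gas phase, each side as the set optimised it, the molecules of a side together as one complex. The set checked that the motion of the imaginary mode fits the bonds that change, and it reports no path followed down from the saddle point.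

Take the geometry next. In the reactant the calculation gives an O2-C3 distance of 1.41 Å in the reactant and a C1-C8 distance of 1.49 Å. The saddle point shows O2-C8 at 1.57 Å and C1-C8 at 1.74 Å and O2-C3 at 2.16 Å at the transition state. For the bond to be made, the calculation gives an O2-C8 distance of 1.35 Å in the products' complex.

The bond orders describe the same picture in another measure. The calculation gives an O2-C8 bond order of 0.72 at the transition state and a C3-C1 bond order of 1.28. On the two breaking bonds: the bond order of O2-C3 at the transition state, 0.27, is smaller than that of C1-C8, 0.60. Put as shares of each bond's change: O2-C8 has made 64% of its change in bond order at the transition state, C1-C8 has made 40% of its change in bond order, and O2-C3 has made 74% of its change in bond order. On the bond to the ring carbon: O2-C3 is further along than C1-C8 at the transition state, and at the transition state, C1-C8 is less advanced than O2-C8. As an overall measure, on average the three forming and breaking bonds stand at 59% of their change in bond order at the transition state, and the calculation gives a synchronicity of 0.84 at the transition state.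

What about the charges on oxygen and on the aldehyde carbon? The calculation gives -0.54 e on O2 in the reactant and 0.24 e on C8. At the saddle point it gives -0.54 e on O2 at the transition state and 0.32 e on C8.

Now the energies you asked about. The calculation gives a barrier above the reactant that comes to 58.2 kcal/mol. For the step as a whole it gives a reaction energy of 5.9 kcal/mol. For the way back it gives a reverse barrier of 52.3 kcal/mol above the products' complex.

That leaves the verdicts, item by item. On the forming bond: the blind forecast of 1.90 Å for O2-C8 at the transition state is 0.33 Å longer than the calculated value. On the bond from oxygen to the methylene carbon: the forecast of 2.00 Å for O2-C3 is 0.16 Å shorter than the calculated value. On the position of the saddle point: the blind forecast that the transition state would be central holds: the saddle point is central. On the barrier: the blind forecast of 55.0 kcal/mol for the barrier lies 3.2 kcal/mol under the calculated value.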